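Look at what is drawn on the board, class, and start with the groups. Here is the dimethoxymethyl member, `COC(OC)[S@@:6](=[O:2])[S:4][CH3:9]>>COC(OC)[S:6][OH:2].[S:4]=[CH2:9]`, and here is the 4-bromophenyl member, `Brc1ccc([S@:6]([S:4][CH3:9])=[O:2])cc1>>[CH2:9]=[S:4].Brc1ccc([S:6][OH:2])cc1`. In both you see S6 carrying O2 and joined to S4, and you see S4 carrying the methyl carbon C9. Which bonds must change? H9-C9 breaks, H9-O2 forms and S4-S6 breaks, while C9-S4 rises to a double bond and S6-O2 drops to a single bond. The reacting atoms form a ring of five atoms at the transition state.

And what differs between the two members? The group on S6. That group sits directly on one end of the breaking sulfur-sulfur bond.

What would you expect from the structures alone? The forecaster reasoned that an aryl ring on S6 would delocalize the density gathering there as the sulfur-sulfur bond stretches. It also expected conjugation with the ring to stabilise the forming sulfenic acid. An aryl group should leave the sulfur-sulfur bond weak and easily broken. The forecaster argued that the two acetal oxygens would pull density away from S6 and make O2 a weaker base toward H9. The forecaster concluded that the 4-bromophenyl member would have the lower barrier, and it guessed a figure for the gap.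

The level is ωB97M-V/def2-TZVP//B3LYP-D3(BJ)/def2-SVP in the gas phase, the energies are given in electronic energy and a barrier is counted from the reactant at its lowest located minimum, unless something else is named. The blind forecast that the 4-bromophenyl member would have the lower barrier does not hold: the barrier in electronic energy above the reactant at its lowest located minimum at ωB97M-V/def2-TZVP//B3LYP-D3(BJ)/def2-SVP in the gas phase for the dimethoxymethyl member, 28.3 kcal/mol, is lower than that for the 4-bromophenyl member, 29.9 kcal/mol. As for the size of the gap, the blind forecast of 2.5 kcal/mol for the gap by which the 4-bromophenyl member would lie below the other, both barriers taken in electronic energy above the reactant at its lowest located minimum at ωB97M-V/def2-TZVP//B3LYP-D3(BJ)/def2-SVP in the gas phase, came out 4.1 kcal/mol too large. Stated as one difference, the barrier in electronic energy above the reactant at its lowest located minimum at ωB97M-V/def2-TZVP//B3LYP-D3(BJ)/def2-SVP in the gas phase of the dimethoxymethyl member lies 1.6 kcal/mol below that of the 4-bromophenyl member.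

Now you open up each transition state. By bond order is meant the Wiberg bond order in the IAO basis, at B3LYP-D3(BJ)/def2-SVP. How far has S4-S6 come in each member, and how far H9-C9 and H9-O2? The two members are about the same in the mean share of their change in bond order that the three forming and breaking bonds have made, the share of its change in bond order that H9-O2 has made, the share of its change in bond order that H9-C9 has made, the share of its change in bond order that S4-S6 has made and the synchronicity, all at the transition state. Inside each member, which bond stands where? H9-O2, H9-C9 and S4-S6 are about equally far along at the transition state of the 4-bromophenyl member, and H9-C9 and H9-O2 are about equally far along at the transition state of the dimethoxymethyl member. Where on the path does the saddle point sit? The transition state is central in both members.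

Where does the step end? The reaction energy in electronic energy between the separate, relaxed molecules of the two sides at ωB97M-V/def2-TZVP//B3LYP-D3(BJ)/def2-SVP in the gas phase for the dimethoxymethyl member, 23.2 kcal/mol, is lower than that for the 4-bromophenyl member, 26.1 kcal/mol. And the barriers at the level that gave the geometries? The barrier in electronic energy above the reactant at its lowest located minimum at B3LYP-D3(BJ)/def2-SVP in the gas phase for the dimethoxymethyl member, 17.1 kcal/mol, is lower than that for the 4-bromophenyl member, 18.3 kcal/mol.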